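`[Pd+:1]<-1<-2([c:6]3nc(n(C)c3/C=C/C(=O)c3ccc([N+](=O)[O-])cc3)CCCC)(<-[CH:3](C(OC)=O)=[CH2:4]2)<-[P:5](C)(c2ccccc2[P:2]1(C)C)C`

The organic partner is an imidazole ring with a butyl chain, a methyl group on nitrogen and a nitrophenyl enone chain, and it sits on palladium through its ring carbon C6. How hard is it for C6 to move over to the acrylate alkene C3-C4 on the same metal? Here is the step: `[Pd+:1]<-1<-2([c:6]3nc(n(C)c3/C=C/C(=O)c3ccc([N+](=O)[O-])cc3)CCCC)(<-[CH:3](C(OC)=O)=[CH2:4]2)<-[P:5](C)(c2ccccc2[P:2]1(C)C)C>>[Pd+:1]1<-2(<-[P:5](C)(c3c([P:2]2(C)C)cccc3)C)<-[c:6]2([CH2:4][C@H:3]1C(=O)OC)c(/C=C/C(=O)c1ccc([N+]([O-])=O)cc1)n(C)c(n2)CCCC`. The step is the shift of an aryl carbon from cationic palladium to a bound alkene. In the starting complex Pd1 bears bis(dimethylphosphino)benzene, and the system bears one positive charge overall, with no counterion. The neural network potential OrbMol v2 yielded both geometries and energies. Arrows in the drawing mark atoms through which ligands lend electrons to the metal, and arrows from neighbouring carbons stand together for one side-on hold. On the alkene, C3 carries the methyl ester and C4 is the terminal carbon. In the drawing C6-C4 forms while Pd1-C4 breaks and Pd1-C6 loosens. At the start C6 stands across Pd1 from P2, at the end C3 from P5; forms with the ligands rearranged were left out. At the start the alkene already lies in the plane of the other ligands, and the cost of turning it from an upright form is not counted. In the end form a ring runs through Pd1, C3, C4 and C6. At the end C6 still fills a site on Pd1, and the drawing gives this looser hold as an arrow.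

The forecaster was given the drawing, the kind of step, the method and a note on the starting form, and no number. The forecaster read the metal as a cationic square plane gripped by a strongly donating diphosphine with a tight bite, and took the palladium-aryl bond to be weakened already by the strong donor across from it. It reasoned that an alkene already well aligned argued for a low barrier. It judged the electron-rich imidazolyl carbon a ready migrant and the electron-poor acrylate end C4 a ready acceptor, which left palladium on C3 beside the ester, the favoured polar sense of addition. The enone beside C6 added some crowding and twisted the ring, yet it also withdrew electron density, and the forecaster reckoned the net effect a slight rise, leaving a moderate barrier overall. It saw the step as strongly downhill in principle, a carbon-carbon sigma bond bought with an alkene pi bond, but it held back the gain, as the cation lost its alkene donation and kept only a weak, strained contact from C6 to the metal. For the saddle point it pictured a fairly early arrangement, with C6-C4 still long and Pd1-C6 stretched only a little.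

OrbMol v2 approximates ωB97M-V/def2-TZVPD, and a small network trained at this level on similar steps corrected its electronic energies. Zero-point energy is left out of the electronic energies. Numbers mean gas-phase electronic energy, measured from the starting form, where nothing else is named. The step takes a climb of 7.1 kcal/mol in electronic energy to the saddle point and carries a free energy barrier of 6.9 kcal/mol at 298 K and one atmosphere (low modes treated after Grimme). A single initial conformer lies behind the barrier. For the barrier in electronic energy the guess came to 14.0 kcal/mol, 6.9 kcal/mol too high. The thermal terms stem from the uncorrected potential. Counted from the start, the final form is 12.8 kcal/mol lower in electronic energy, and the free energy of the step at 298 K comes to -10.8 kcal/mol. On the end minus the start in electronic energy the forecaster named -12.0 kcal/mol, which is 0.8 kcal/mol too high. The same profile gives 19.9 kcal/mol in electronic energy for the reverse step. Before the step C6-C4 is 2.61 Å, at the transition state 2.01 Å, after the step 1.51 Å. The forecast of 2.05 Å for C6-C4 at the saddle lay 0.04 Å too long. Pd1-C6 moves from 2.05 Å before the step to 2.10 Å at the transition state. The guess for Pd1-C6 at the transition state, 2.13 Å, ended up 0.03 Å too long. Pd1-C4 goes from 2.34 Å before the step to 2.37 Å at the saddle and to 2.70 Å after the step. Pd1-C3 is 2.15 Å at the saddle and 2.08 Å after the step, and at the saddle point C3-C4 reads 1.42 Å; it is 1.36 Å before the step and 1.53 Å after the step. At the transition state Pd1-P2 measures 2.29 Å; it is 2.36 Å before the step and 2.24 Å after the step, and before the step Pd1-P5 is 2.25 Å, at the transition state 2.27 Å, after the step 2.33 Å.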